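`C[C:3](=[O:8])[N-:7][N+:4]#[C:5]C(F)(F)F`

Groups at the reacting atoms, as drawn: a methyl group on C3, a trifluoromethyl group on C5. The whole reaction, labelled: `C[C:3](=[O:8])[N-:7][N+:4]#[C:5]C(F)(F)F>>C[c:3]1[o:8][c:5](C(F)(F)F)[n:4][n:7]1`. As drawn, from left to right, this step is a ring closure of an N-acyl nitrile imine to a 1,3,4-oxadiazole.

Starting side, for my own reference: one open chain that holds every reacting atom. C3 carries the methyl group, a double bond to O8 and a single bond to N7. O8 is terminal, bonded to C3 alone. N7 has the formal minus charge and two neighbours, C3 and N4. N4 has the formal plus charge and is bonded to N7 and, by a triple bond, to C5. C5 has two neighbours, N4 and the carbon of the trifluoromethyl group. The molecule is neutral overall, with its two formal charges on neighbouring nitrogens. Read along the chain, the atoms run O8, C3, N7, N4, C5, so O8 and C5 are the two ends of that stretch.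

Now the changes, taking the product in a Kekulé drawing. C5-O8 forms, and this new bond joins the two ends of the stretch. C5-N4 drops from a triple to a double bond. C3-O8 drops to a single bond. N7-C3 rises to a double bond. The formal charges on N7 and N4 are gone.

What is new in the product, `C[c:3]1[n:7][n:4][c:5](C(F)(F)F)[o:8]1`, is a five-membered ring. O8 now links C3 and C5, and these two carbons keep their methyl and trifluoromethyl groups as ring substituents.

The geometries come from B3LYP-D3(BJ)/def2-SVP; the barriers, electronic energies in the gas phase, count from the reactant at its lowest located minimum. 8.5 kcal/mol at B3LYP-D3(BJ)/def2-SVP, 8.1 kcal/mol at B3LYP-D3(BJ)/def2-TZVP: this step's barrier moves by -0.4 kcal/mol between the two. That move has a median of -0.2 kcal/mol in its class (97 steps computed alike) and runs from -0.9 kcal/mol to -0.1 kcal/mol in eight of ten: this step lies inside that span. The class's median move, -0.2 kcal/mol, is small: what counts on a next step of this class computed alike is the allowance: the barrier at B3LYP-D3(BJ)/def2-SVP with the median added came within 0.7 kcal/mol of the barrier at B3LYP-D3(BJ)/def2-TZVP in eight of ten or more of these steps. For this step too the sum came within the allowance: 8.3 kcal/mol, 0.2 kcal/mol from its barrier at B3LYP-D3(BJ)/def2-TZVP; with nothing added the two barriers lie 0.4 kcal/mol apart; this step is itself among the 97 steps counted.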